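A: Looking at `[N:4]1(CCC[CH2:7][Br:1])C[C@H](C[C@@H]1C(C)(O)C)Nc1c2ccccc2nc(-c2c(O)ccc(c2)F)n1>>c12c(nc(-c3c(O)ccc(c3)F)nc2N[C@@H]2C[N+:4]3(CCC[CH2:7]3)[C@@H](C(C)(O)C)C2)cccc1.[Br-:1]`, the forecaster pictured N4 reaching round to C7 of its own tether and pushing bromide out.

B: What is drawn, atom by atom?

A: N4 carries a chain of four carbons that ends in C7, and C7 bears Br1. N4-C7 forms and C7-Br1 breaks. The drawn product has a new five-membered ring. N4 bears a formal positive charge there, and bromide stands apart as an anion. As drawn, the step is a cyclisation in which an amine displaces bromide from its own chain.

B: What did the forecaster make of the height?

A: The forecaster reasoned that two neutral groups would become a separated cation and anion with nothing around them. The forecaster argued that this separation would be the main source of the barrier.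

B: Anything to offset it?

A: Bromide should leave readily, and C7 should be easy to reach as a primary carbon. The forecaster thought that N4 would be a fairly good nucleophile. The forecaster judged that the alcohol and the aromatic system could ease the separation. The forecaster concluded that these aids would bring the barrier under that of small amine and halide pairs.

B: And the two bonds at the saddle point?

A: The forecaster expected a late transition state because forming the ion pair should cost energy. The forecaster reasoned that C7-Br1 would be strongly stretched. The forecaster thought that N4-C7 would be fairly short, since the ring should favour a compact distance.

B: What stands behind the numbers?

A: The neural network potential OrbMol v2 gave the energies and structures. Gas-phase electronic energy is meant, counted from the starting minimum, if nothing else is said.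

B: How high is the barrier, then?

A: In the calculation this step has a 28.3 kcal/mol barrier. The blind forecast of 24.0 kcal/mol for the barrier came out 4.3 kcal/mol too low. The path was followed from a single initial conformer.

B: And the overall energy of the step?

A: Next comes a -11.6 kcal/mol reaction energy between the minima at either end, with the products together as an ion pair. The guess that forming the ion pair would cost energy did not hold at this level.

B: How far have the two bonds changed at the transition state?

A: The Wiberg bond orders were computed with GFN2-xTB. The optimised structure carries an N4-C7 bond order of 0.37 in the transition state beside a C7-Br1 bond order of 0.52.

B: Take the bond to bromine in real distances.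

A: The computed structures have C7-Br1 measuring 1.95 Å in the path's first minimum and a C7-Br1 distance of 2.53 Å in the transition state. The guess of 2.52 Å for C7-Br1 turned out 0.01 Å too short.

B: And the bond to nitrogen?

A: The optimised structures give an N4-C7 length of 1.51 Å at the path's end and an N4-C7 distance of 1.98 Å at the saddle point. The forecast of 2.05 Å for N4-C7 proved 0.07 Å too long. The potential approximates ωB97M-V with def2-TZVPD.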